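What does this nitrogen cage become when it opens, and how should I read the barrier given for that step?

Start with the drawing, `O[C@H]1[C@@H]2[N:3]3[C@H:7]1[CH2:5][C@H:2]23>>O[C@@H]([C@@H]1[N:3]=[CH:2]1)[CH:7]=[CH2:5]`: a hydroxyl group sits on a ring carbon bonded to C7, C2 and C7 each bear one hydrogen, C5 is a methylene carbon, and N3 bears three ring bonds.

The class of this step gathers steps that start from one molecule, drawn from two public data sets and recomputed at one level, in each of which, as here, a carbon-carbon bond breaks, a carbon-nitrogen bond breaks, a carbon-carbon single bond becomes a double bond and a carbon-nitrogen single bond becomes a double bond. The class takes in which changing bonds share an atom and leaves out all else in a structure; in size the members go up to 9 non-hydrogen atoms.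

The reactant is a tricyclic amine with five ring carbons and one nitrogen. N3 is bonded to C2, to C7 and to an unlabelled carbon; N3, C2 and that unlabelled carbon make a three-membered ring. C5 bridges C2 and C7, and the hydroxyl-bearing carbon bridges C7 and the unlabelled carbon. In the same step, C2-C5 breaks, C7-N3 breaks, C5-C7 rises to a double bond and C2-N3 rises to a double bond. In the product the three-membered ring is an azirine, its double bond joining C2, with one hydrogen, to N3, with two ring neighbours; the hydroxyl-bearing carbon now carries a vinyl group, C7 with one hydrogen and C5 with two terminal hydrogens.

Both barriers count from the minimum at the reactant end of the path, at B3LYP-D3(BJ)/def2-SVP, with geometries and harmonic frequencies of that level, as an ideal gas at 298.15 K and 1 atm; in this class one molecule passes through the saddle point. A free energy of activation holds more than the electronic barrier: the changes in zero-point energy and thermal enthalpy, and the entropy change times minus the temperature. This step's barrier: 78.0 kcal/mol in electronic energy, 73.7 kcal/mol in free energy; the correction is -4.3 kcal/mol. Taken alone the entropy term amounts to -0.9 kcal/mol; with one molecule, translation is kept and rotation nearly so, and what changes is vibration. Four in five of 77 counted steps of the class show a correction from -4.7 kcal/mol to -2.2 kcal/mol, median -3.5 kcal/mol; this step's correction lies inside that range. With only the electronic barrier of a further step in hand: take off 3.5 kcal/mol, keep 1.3 kcal/mol as margin; at least four of five counted steps lay inside. Checked on this step itself: 74.5 kcal/mol from the rule, 73.7 kcal/mol from the calculation, a distance of 0.8 kcal/mol, inside the margin.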